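Of the four labelled carbons in the drawn step, `FC(F)(F)O[C@H:2]1[CH:4]=[CH:7][CH2:1]1>>FC(F)(F)O/[CH:2]=[CH:4]\[CH:7]=[CH2:1]`, C2 alone bears a group other than hydrogen: a trifluoromethoxy group, attached through its oxygen, beside one hydrogen. C1 is a methylene carbon with two hydrogens, and C4 and C7 each carry one hydrogen. The three fluorine atoms sit on the carbon beyond that oxygen, so none of them stands on a labelled atom. Next to the substituted carbon lie two neighbours: C4, an alkene carbon, and C1, the methylene carbon; C7, the other alkene carbon, is bonded to C4 and C1 and has no bond to C2. The reactant `FC(F)(F)O[C@H:2]1[CH:4]=[CH:7][CH2:1]1` is a ring of four carbons, in the sequence C2, C4, C7, C1, closed by the bond from C1 back to C2, with its one double bond at C4-C7. C2 is its one stereocentre, drawn with a defined configuration. The product `[CH2:1]=[CH:7]/[CH:4]=[CH:2]\OC(F)(F)F` is an open chain of the same four carbons in the same sequence, a diene with double bonds at C2-C4 and C7-C1, a methylene end at C1 and the trifluoromethoxy group on the opposite end, C2. Across the C2-C4 double bond, the oxygen and C7 are drawn cis. As drawn, from left to right, this step is an electrocyclic ring opening of a cyclobutene. One bond breaks: C2-C1, the ring bond that joins the substituted carbon to the methylene carbon. Nothing links two atoms that were unlinked in the reactant, so no bond forms as a new connection. C2-C4 rises to a double bond, C7-C1 rises to a double bond, and C4-C7 drops to a single bond. The two atoms of the broken bond thus end as the two termini of the diene, with C4 and C7 as its inner carbons. The oxygen stays on C2 throughout, and the bonds within the trifluoromethoxy group take no part in the change. Every hydrogen stays on its carbon: two on C1, one each on C2, C4 and C7. In the product C2 has three neighbours, the oxygen, a hydrogen and C4, and the stereocentre of the reactant is gone. Counted from the minimum at the reactant end of the path, the energies are electronic, at B3LYP-D3(BJ)/def2-SVP in the gas phase; how far a bond has come is measured by the share made of its change in Wiberg bond order from end to end of the path. 45.1 kcal/mol is the barrier, -9.5 kcal/mol the reaction energy. At the saddle point C2-C1 measures 2.18 Å (bond order 0.58). 46%: so far the breaking bond has come at the saddle point; over 210 steps of the class, computed alike, the median is 45%, and the middle eight tenths run from 41% to 49%: this step lies inside that span. Up to a reaction energy of -9.5 kcal/mol, their median, these steps make up the more downhill half, with saddle points at a median of 46%; the other half at 43%: 3 points apart, the more downhill half the further along, but step by step no tie bears it out (a correlation of +0.08 between reaction energy and progress): in this class the two halves do not part clearly; this step is of the more downhill half. Three classes computed alike, in the order of their median reaction energies, each with that median and with the median of how far the bonds have come at its saddle points: a 1,3-dipolar cycloaddition of a sulfine (a thiocarbonyl oxide) to an alkyne, 405 steps: -57.5 kcal/mol, 30%; a loss of carbon dioxide from a beta-lactone ([2+2] cycloreversion to an alkene), 142 steps: -14.7 kcal/mol, 59%; this step's class, 210 steps: -9.5 kcal/mol, 45%. Within 4 points of the median of this step's class: there lie eight of ten or more of its steps, and so much a next step of the class has to allow for. At the more reliable ωB97M-V/def2-TZVP the median reaction energy for the 1,3-dipolar cycloaddition of a sulfine to an alkyne would be about -50 kcal/mol in place of -57.5 kcal/mol.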